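The step as drawn is `[CH:1]#[N+:2][NH-:8].COC(=O)CC[C:9]#[CH:6]>>COC(=O)CC[c:9]1[nH:8][n:2][cH:1][cH:6]1`. On the left stands a chain of three atoms: C1 carries one hydrogen and is triply bonded to N2, N2 bears the formal positive charge, and N8 bears one hydrogen and the formal negative charge. On the right stands a terminal alkyne: C6 carries one hydrogen, while C9 carries a chain of two methylene groups that ends in the ester group. As drawn, from left to right, this step is a 1,3-dipolar cycloaddition of a nitrile imine to an alkyne. Two bonds must form, C1-C6 and N8-C9. The drawn product holds a five-membered ring with two adjacent nitrogens, and the chain stays on C9, next to N8.

With the ester group two methylenes away from C9, the alkyne should behave as an essentially unactivated one, and the ester should change neither the barrier nor the reaction energy by much. The forecaster reasoned that the dipole is highly reactive, with a small gap to the alkyne. The forecaster expected a low barrier from a dipole of that kind. The forecaster argued that the loss of two pi bonds, one of a high-energy dipole and one of the alkyne, would be repaid by two sigma bonds and a new pyrazole ring. It concluded that the step should be strongly downhill.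

The question now is how high the saddle point stands, and the answer depends on how the count is made. For what follows, the level is ωB97M-V/def2-TZVP//B3LYP-D3(BJ)/def2-SVP in the gas phase, the energies are given in electronic energy and a barrier is counted from the separated molecules, unless something else is named. The calculation finds a barrier of 8.3 kcal/mol at ωB97M-V/def2-TZVP//B3LYP-D3(BJ)/def2-SVP in the gas phase, in electronic energy, above the separated molecules. The blind forecast of 9.0 kcal/mol for the barrier in electronic energy above the separated molecules at ωB97M-V/def2-TZVP//B3LYP-D3(BJ)/def2-SVP in the gas phase lies 0.7 kcal/mol over the calculated value and counts as a hit.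

A barrier needs a zero, and two partners offer two of them. The minimum at the reactant end of the path is a complex, and the count can start there as well. From that minimum the saddle point stands at a barrier of 14.4 kcal/mol at ωB97M-V/def2-TZVP//B3LYP-D3(BJ)/def2-SVP in the gas phase, in electronic energy, above the complex of the two partners. Counted from the complex of the two partners the barrier in electronic energy at B3LYP-D3(BJ)/def2-SVP in the gas phase is 9.2 kcal/mol higher than counted from the separated molecules. Keep basis-set superposition in mind: with a double-zeta basis, partners that sit close use each other's basis functions, so the complex and the saddle point both come out a few kcal/mol too low relative to the separated molecules.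

The next variable is the level of theory. Keeping the structures of the saddle point and of the minima on both sides as B3LYP-D3(BJ)/def2-SVP gave them, the barrier in electronic energy above the separated molecules in the gas phase is 3.9 kcal/mol at B3LYP-D3(BJ)/def2-SVP, 7.7 kcal/mol at M06-2X/6-311+G(d,p), 8.7 kcal/mol at ωB97X-D/6-311+G(d,p), 10.5 kcal/mol at ωB97X-D/def2-TZVP and 8.3 kcal/mol at ωB97M-V/def2-TZVP. The same values can also be read as shifts against the level of the geometries. In electronic energy in the gas phase, the change from B3LYP-D3(BJ)/def2-SVP to M06-2X/6-311+G(d,p)//B3LYP-D3(BJ)/def2-SVP raises the barrier, counted from the separated molecules, by 3.8 kcal/mol, and in electronic energy in the gas phase, the change from B3LYP-D3(BJ)/def2-SVP to ωB97X-D/6-311+G(d,p)//B3LYP-D3(BJ)/def2-SVP raises the barrier, counted from the separated molecules, by 4.8 kcal/mol. For the third pairing, in electronic energy in the gas phase, the change from B3LYP-D3(BJ)/def2-SVP to ωB97X-D/def2-TZVP//B3LYP-D3(BJ)/def2-SVP raises the barrier, counted from the separated molecules, by 6.6 kcal/mol.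

A continuum around the molecules is the remaining variation. Going from the gas phase to the SMD (solvation model based on density) continuum model of toluene at B3LYP-D3(BJ)/def2-SVP, in electronic energy, raises the barrier, counted from the separated molecules, by 1.2 kcal/mol, and going from the gas phase to a conductor-like polarizable continuum model of toluene at B3LYP-D3(BJ)/def2-SVP, in electronic energy, raises the barrier, counted from the separated molecules, by 2.2 kcal/mol. Going from the gas phase to the SMD (solvation model based on density) continuum model of acetonitrile at B3LYP-D3(BJ)/def2-SVP, in electronic energy, raises the barrier, counted from the separated molecules, by 2.8 kcal/mol, and going from the gas phase to a conductor-like polarizable continuum model of acetonitrile at B3LYP-D3(BJ)/def2-SVP, in electronic energy, raises the barrier, counted from the separated molecules, by 3.9 kcal/mol.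

The step has a reaction energy of -114.2 kcal/mol at ωB97M-V/def2-TZVP//B3LYP-D3(BJ)/def2-SVP in the gas phase, in electronic energy, between the separate, relaxed molecules of the two sides. The blind forecast of -82.0 kcal/mol for the reaction energy in electronic energy between the separate, relaxed molecules of the two sides at ωB97M-V/def2-TZVP//B3LYP-D3(BJ)/def2-SVP in the gas phase lies 32.2 kcal/mol over the calculated value. The path has a reaction energy of -108.1 kcal/mol at ωB97M-V/def2-TZVP//B3LYP-D3(BJ)/def2-SVP in the gas phase, in electronic energy, between the minima at the two ends of the path. The same path has a reaction energy of -105.0 kcal/mol at B3LYP-D3(BJ)/def2-SVP in the gas phase, in electronic energy, between the minima at the two ends of the path.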